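Two bonds have to break in `CC[C@:2]1(C2CCC2)[CH2:3][C:4](=O)[O:9]1>>CC[C:2](C1CCC1)=[CH2:3].O=[C:4]=[O:9]`: C3-C4 and C2-O9. C3-C2 rises to a double bond, and O9-C4 rises to a double bond. The reactant carries a four-membered lactone ring, with an ethyl group and a cyclobutyl group on one ring carbon. On the product side, C2 keeps both of those groups and C3 becomes the methylene end of the alkene. C4 keeps its carbonyl oxygen and leaves with O9 as carbon dioxide. The step drawn here, read from left to right, is a loss of carbon dioxide from a beta-lactone ([2+2] cycloreversion to an alkene).

How high is the pass between these structures? Which number earns the name barrier, given that one saddle point can be quoted in several ways? How much depends on the kind of energy, and how much on the method?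

Convention for these notes: what follows is electronic energy at ωB97M-V/def2-TZVP on geometries from B3LYP-D3(BJ)/def2-SVP in the gas phase wherever nothing else is named, with each barrier counted from the reactant at its lowest located minimum. Starting from the bare electronic energy, the calculation gives a barrier of 36.8 kcal/mol in electronic energy above the reactant at its lowest located minimum at ωB97M-V/def2-TZVP//B3LYP-D3(BJ)/def2-SVP in the gas phase. Zero-point energy comes in next, with a barrier of 34.3 kcal/mol in electronic energy with zero-point energy above the reactant at its lowest located minimum at ωB97M-V/def2-TZVP//B3LYP-D3(BJ)/def2-SVP in the gas phase. The enthalpy entry is a barrier of 34.8 kcal/mol in enthalpy above the reactant at its lowest located minimum at ωB97M-V/def2-TZVP//B3LYP-D3(BJ)/def2-SVP in the gas phase. Free energy with all vibrations taken as harmonic brings a barrier of 33.5 kcal/mol in free energy (harmonic, 1 atm) above the reactant at its lowest located minimum at ωB97M-V/def2-TZVP//B3LYP-D3(BJ)/def2-SVP in the gas phase.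

Reminder on low modes: in Grimme's treatment each vibration's entropy lies between that of a harmonic oscillator and that of a free rotor, closer to the rotor the softer the vibration, while zero-point energy and enthalpy stay harmonic. That treatment yields a barrier of 33.8 kcal/mol in free energy (low modes after Grimme, 1 atm) above the reactant at its lowest located minimum at ωB97M-V/def2-TZVP//B3LYP-D3(BJ)/def2-SVP in the gas phase.

Then the standard state. The harmonic free energy on the molar scale stands at a barrier of 33.5 kcal/mol in free energy (harmonic, 1 M) above the reactant at its lowest located minimum at ωB97M-V/def2-TZVP//B3LYP-D3(BJ)/def2-SVP in the gas phase. Its low-mode counterpart on that scale is a barrier of 33.8 kcal/mol in free energy (low modes after Grimme, 1 M) above the reactant at its lowest located minimum at ωB97M-V/def2-TZVP//B3LYP-D3(BJ)/def2-SVP in the gas phase.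

Now the method. Keeping the structures of the saddle point and of the minima on both sides as B3LYP-D3(BJ)/def2-SVP gave them, the barrier in electronic energy above the reactant at its lowest located minimum in the gas phase is 31.9 kcal/mol at B3LYP-D3(BJ)/def2-SVP, 28.6 kcal/mol at B3LYP-D3(BJ)/def2-TZVP, 40.1 kcal/mol at M06-2X/6-31G(d) and 36.8 kcal/mol at ωB97M-V/def2-TZVP. How far does each of the other two sit from the level that made the geometries? For the first of them, set against B3LYP-D3(BJ)/def2-SVP, B3LYP-D3(BJ)/def2-TZVP//B3LYP-D3(BJ)/def2-SVP lowers the barrier, counted from the reactant at its lowest located minimum, by 3.4 kcal/mol, both in electronic energy in the gas phase. For the second, set against B3LYP-D3(BJ)/def2-SVP, M06-2X/6-31G(d)//B3LYP-D3(BJ)/def2-SVP raises the barrier, counted from the reactant at its lowest located minimum, by 8.2 kcal/mol, both in electronic energy in the gas phase.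

Last, where the step leads. The step shows a reaction energy in electronic energy between the minima at the two ends of the path at B3LYP-D3(BJ)/def2-SVP in the gas phase that comes to -9.5 kcal/mol. It also shows a reaction energy in electronic energy between the minima at the two ends of the path at ωB97M-V/def2-TZVP//B3LYP-D3(BJ)/def2-SVP in the gas phase that comes to -7.0 kcal/mol.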